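Start with the groups on and beside the reacting atoms in `CO[C:8]1=[C:4](C)[C@H:1]2[C:7](=O)[O:9][C@@H:3]1[CH:11]=[C:2]2C(F)(F)F>>O=[C:7]=[O:9].CO[c:8]1[cH:3][cH:11][c:2](C(F)(F)F)[cH:1][c:4]1C`: you see a methoxy group on C8, a methyl group on C4, a trifluoromethyl group on C2 and a carbonyl oxygen on C7. As drawn, from left to right, this step is a retro-Diels-Alder loss of carbon dioxide from the bicyclic adduct of a 2-pyrone and an alkyne. What holds the reactant together? Two bridgehead carbons, C1 and C3, each bearing one hydrogen, are linked by three bridges of two atoms each. One bridge runs from C1 through C7 and O9 to C3, and that is the ester group. A second runs from C1 through C4 and C8 to C3, with a double bond between C4 and C8. The third runs from C1 through C2 and C11 to C3, with a double bond between C2 and C11, and C11 bears a hydrogen. Which bonds have to go? Two bonds break, C1-C7 at one bridgehead and C3-O9 at the other, and the ester bridge leaves as a unit. What do you get from it? O9-C7 rises to a double bond, and C7 now bears two doubly bound oxygens as carbon dioxide. What is new in the other product? A benzene ring runs through C1, C4, C8, C3, C11 and C2, and C1 and C3, the bridgeheads of the reactant, are now ring carbons, each bonded to two ring neighbours and one hydrogen. The geometries come from B3LYP-D3(BJ)/def2-SVP; the barriers, electronic energies in the gas phase, count from the reactant at its lowest located minimum. Between B3LYP-D3(BJ)/def2-SVP and B3LYP-D3(BJ)/def2-TZVP this step's barrier moves by -1.5 kcal/mol: from 15.7 kcal/mol to 14.2 kcal/mol. Eight of ten of the 357 steps of its class computed alike show a move between -2.0 kcal/mol and -1.3 kcal/mol, with a median of -1.6 kcal/mol: this step lies inside that span. The barrier at B3LYP-D3(BJ)/def2-TZVP of a next step computed alike is estimated by its barrier at B3LYP-D3(BJ)/def2-SVP with the class's median added, give or take 0.4 kcal/mol: the sum lay that near in eight of ten or more of the steps counted. Left as it stands, this step's 15.7 kcal/mol at B3LYP-D3(BJ)/def2-SVP lies 1.5 kcal/mol from its barrier at B3LYP-D3(BJ)/def2-TZVP; once the median is added the distance is 0.1 kcal/mol (the sum: 14.1 kcal/mol): within the allowance. This step is one of the 357 steps counted.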